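`[CH2:1]=[CH:6][CH:9]=[CH2:5].C[N:8]=[O:7]>>C[N:8]1[CH2:1][CH:6]=[CH:9][CH2:5][O:7]1`

`N#C/[CH:1]=[CH:6]/[CH:9]=[CH2:5].C[N:8]=[O:7]>>C[N:8]1[C@@H:1](C#N)[CH:6]=[CH:9][CH2:5][O:7]1`

One class holds both reactions shown: taken from left to right as drawn, either one is a hetero-Diels-Alder reaction of a diene with a heterodienophile.

Single change between the two: a hydrogen on C1 in the hydrogen member, a cyano group on C1 in the cyano member. Left-hand side, both members: two molecules. One is the diene, carbons C1, C6, C9 and C5 in a row, with double bonds C1-C6 and C9-C5. The other is the heterodienophile, methyl on N8 and a double bond N8-O7. Right-hand side, both members: one molecule, a six-membered ring running N8, C1, C6, C9, C5, O7. New bonds: C1-N8 and C5-O7 form. C1-C6, C9-C5 and N8-O7 each drop to a single bond, so those three double bonds are gone, and C6-C9 rises to a double bond. The changed group sits on C1 on both sides: at the end of the diene on the left, on the ring carbon bonded to N8 on the right, so directly on an atom whose bonds change.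

The structures of reactants and products were optimised once, at B3LYP-D3(BJ)/def2-SVP, and both levels use them; either member's reaction energy is a difference between the separate, relaxed molecules of the two sides: right-hand side less left-hand side; a difference of 1.0 kcal/mol or less is too close to call; above that, the lower reaction energy is the more negative or less positive one; the reaction energies compared are electronic ones, for the gas phase.

At M06-2X/def2-TZVP, -36.9 kcal/mol is computed as the reaction energy of the hydrogen member, -31.5 kcal/mol as that of the cyano member; the hydrogen member's reaction energy is the lower of the two, by 5.4 kcal/mol.

Taken at ωB97M-V/def2-TZVP, the reaction energy is -35.2 kcal/mol in the hydrogen member's case and -30.6 kcal/mol in the cyano member's; the difference comes to 4.6 kcal/mol, and the lower value belongs to the hydrogen member.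

The difference, the cyano member's reaction energy less the hydrogen member's, is itself a reaction energy: that of a formal exchange, the cyano member's reaction run forwards and the hydrogen member's run backwards.

The step from M06-2X/def2-TZVP to ωB97M-V/def2-TZVP changes the reaction energy of the hydrogen member by +1.7 kcal/mol and that of the cyano member by +0.9 kcal/mol; with its sign, the difference is +5.4 kcal/mol before and +4.6 kcal/mol after the change, 0.8 kcal/mol apart.

In this class, where 527 pairs of 530 reactions are counted, 0.2 kcal/mol is the median size of a difference's change, 0.7 kcal/mol that of a reaction energy's shift; in eight pairs out of ten the change is 0.5 kcal/mol or less; of 373 pairs with a lower member at M06-2X/def2-TZVP, that member is still the lower at ωB97M-V/def2-TZVP in 354, the other one in none, and the call is too close in 19; that count includes this pair.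

For a pair of the class that was not counted, the difference at M06-2X/def2-TZVP is kept as the estimate at ωB97M-V/def2-TZVP, with 0.5 kcal/mol either way covering eight cases out of ten; the lower member stays the lower in 354 of 373 pairs that can be ranked; the 0.2 kcal/mol of a difference compares with 0.7 kcal/mol for a reaction energy on its own: at least double; the counts compare one setting with the other and give no verdict on either level.

Held against that rule, this pair's difference changes by 0.8 kcal/mol, outside the rule's 0.5 kcal/mol; the ranking is the same both times: the hydrogen member lies lower at M06-2X/def2-TZVP and at ωB97M-V/def2-TZVP.

How often such an estimate holds was counted on some computed cases of the class; for further cases it may hold less often.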